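`C[Si](C)(C)C/[N:6]=[CH:7]/[O:1][C:5](C)=O>>C[Si](C)(C)C[N:6]([C:5](C)=O)[CH:7]=[O:1]`

`CC(C)/[N:6]=[CH:7]/[O:1][C:5](C)=O>>CC(C)[N:6]([C:5](C)=O)[CH:7]=[O:1]`

The two reactions drawn here belong to one class: read from left to right, each is a Mumm rearrangement.

What stays the same in both reactions is the reacting chain: acetyl carbon C5, then O1, then C7, then N6. C5 carries its methyl group and its carbonyl oxygen, C7 carries one hydrogen, and C7 is double-bonded to N6. Each reactant is this chain with one further group at the nitrogen end.

Bond changes, same for both: N6-C5 forms and O1-C5 breaks. C7-O1 rises to a double bond, and C7-N6 drops to a single bond.

The one changed group is the one on N6. It sits directly on an atom that gains a bond. In the (trimethylsilyl)methyl member, N6 carries a methylene carbon, and that carbon carries a silicon atom with three methyl groups. In the isopropyl member, N6 carries a carbon with one hydrogen and two methyl groups. No bond inside either group forms or breaks.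

Products: two imides. In each, N6 holds three groups by single bonds: the acetyl group through C5, the formyl group made of C7 and O1, and the group it began with.

No lower barrier is named where the two lie within 1.0 kcal/mol; both kinds of energy rest on the geometries computed at B3LYP-D3(BJ)/def2-SVP, and the harmonic frequencies are computed there too; the level B3LYP-D3(BJ)/def2-SVP and the gas phase apply to every barrier here; the two barriers have the same kind of zero: the reactant at its lowest located minimum; a free energy here means 298.15 K and an ideal gas at 1 atm for every molecule.

The barriers in electronic energy are 20.6 kcal/mol for the (trimethylsilyl)methyl member and 23.5 kcal/mol for the isopropyl member; the gap is 2.9 kcal/mol, and the lower barrier is the (trimethylsilyl)methyl member's.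

For the (trimethylsilyl)methyl member the barrier in free energy is 21.4 kcal/mol, for the isopropyl member it is 23.4 kcal/mol; the gap is 2.0 kcal/mol, and the lower barrier is the (trimethylsilyl)methyl member's.

Going from electronic energy to free energy, the barrier of the (trimethylsilyl)methyl member moves by +0.8 kcal/mol, that of the isopropyl member by -0.1 kcal/mol; the gap, the isopropyl member's barrier less the (trimethylsilyl)methyl member's, goes from +2.9 kcal/mol to +2.0 kcal/mol: a move of 0.9 kcal/mol.

With 141 pairs of 117 reactions of this class counted, 0.3 kcal/mol is the median size of a barrier's move and 0.3 kcal/mol that of a gap's; eight of ten gaps move by 0.6 kcal/mol or less; counted over the 74 pairs whose gap is called in electronic energy: the same order in free energy in 69, the other order in none, too close to call in 5; this pair is one of those counted.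

For a further pair of this class, the gap in free energy is usually found within 0.6 kcal/mol of the gap in electronic energy; a barrier by itself moves by 0.3 kcal/mol in the median, no further than a gap (0.3 kcal/mol); how true the harmonic treatment is lies outside these numbers.

Worked on this pair: a move of 0.9 kcal/mol, beyond the allowance of 0.6 kcal/mol; the (trimethylsilyl)methyl member has the lower barrier in electronic energy and in free energy alike: the order holds.

How often such an estimate holds was counted on some computed cases of the class; for further cases it may hold less often.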